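`C[C:4](=O)[C:6](=O)[N:9]=[C:2](N)N`

Nothing here is taken on trust, so begin with what is drawn. C2 carries two amino groups and is double-bonded to N9. N9 in turn is bonded to C6, a carbonyl carbon, and C6 is bonded to C4, the carbonyl carbon of an acetyl group. The step as drawn: `C[C:4](=O)[C:6](=O)[N:9]=[C:2](N)N>>C[C:4](=O)[C:2](N)(N)[N:9]=[C:6]=O`.

What must change can be read off the two sides. C2-C4 forms and C6-C4 breaks, so the acetyl group passes from C6 to C2. C6-N9 rises to a double bond and C2-N9 drops to a single bond. C2 ends with four single bonds, to its two amino groups, to N9 and to C4. C6 ends with one double bond to its oxygen and another to N9. C2, N9, C6 and C4 are the reacting atoms, and at the transition state they form a ring of four atoms.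

What should such a shift cost? The forecaster reasoned that a migration across four centres would be costly. It argued that C6-C4 should be the weak link. The forecaster expected C6-C4 to stretch and let go, with C4 settling onto C2 only afterwards. It concluded that the transition state would be late and that the path would run in two stages.

Now the calculation, and its terms. The level is B3LYP-D3(BJ)/def2-SVP in the gas phase and the energies are given in electronic energy, unless something else is named; a barrier is counted from the minimum at the reactant end of the path. Bond orders are Wiberg bond orders in the IAO basis and charges are IAO charges.

Take C4 itself: how far does it stand from C2 and from C6? 5% into the stretch of the path in which the bonds change, the electronic energy at B3LYP-D3(BJ)/def2-SVP in the gas phase stands at 39.5 kcal/mol above the minimum at the reactant end of the path; C2-C4 is 2.27 Å long (bond order 0.07), C6-C4 is 1.55 Å long (0.85).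

Where does the transition state lie? The transition state comes at 51% of the stretch of the path in which the bonds change. The blind forecast that the transition state would be late does not hold: the two forming and breaking bonds have made 49% of their change in bond order at the transition state, on average: by that measure (under 40% early, over 60% late) it is central; where it lies on the way, in per cent of the stretch, is another measure.

How high is that saddle? The calculation gives a barrier in electronic energy above the minimum at the reactant end of the path at ωB97M-V/def2-TZVP//B3LYP-D3(BJ)/def2-SVP in the gas phase that comes to 85.5 kcal/mol. Beside it stands a barrier in electronic energy above the minimum at the reactant end of the path at B3LYP-D3(BJ)/def2-SVP in the gas phase that comes to 83.3 kcal/mol. The blind forecast of 46.0 kcal/mol for the barrier in electronic energy above the minimum at the reactant end of the path at B3LYP-D3(BJ)/def2-SVP in the gas phase came out 37.3 kcal/mol too low.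

Do C2-C4 and C6-C4 change one after the other, or in step? C2-C4 reaches half of its change at 50% of the stretch of the path in which the bonds change, and C6-C4 reaches half of its change at 52% of that stretch. For the sequence, the blind forecast that C6-C4 would change before C2-C4 along the path stays open: the calculation does not settle it. The forecast that the path would run in two stages does not hold: the path has a single stage.

Once more to C4: where does it stand now between C2 and C6? 96% into the stretch of the path in which the bonds change, the electronic energy at B3LYP-D3(BJ)/def2-SVP in the gas phase stands at 34.7 kcal/mol above the minimum at the reactant end of the path; C2-C4 is 1.61 Å long (bond order 0.83), C6-C4 is 2.18 Å long (0.07). At 96% of that stretch the path is not yet at its end: the energy there lies 25.4 kcal/mol above the minimum at the product end of the path. The calculation gives a reaction energy in electronic energy between the minima at the two ends of the path at B3LYP-D3(BJ)/def2-SVP in the gas phase that comes to 9.3 kcal/mol.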